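What do the structures of `O=c1o[cH:1][cH:3][cH:5][cH:6]1.CO/[CH:4]=[CH:9]\C>>CO[C@H:4]1[C@@H:6]2C(=O)O[C@@H:1]([CH:3]=[CH:5]2)[C@H:9]1C` show, and where does this step stand in its class?

In `O=c1o[cH:1][cH:3][cH:5][cH:6]1` the ring oxygen is bonded to C1, and the carbonyl carbon of the ring ester group is bonded to C6; each of these two carbons carries one hydrogen. In `CO/[CH:4]=[CH:9]\C` a methoxy group is bonded to C4 and a methyl group to C9, and each of these two alkene carbons also carries one hydrogen. As drawn, from left to right, this step is a Diels-Alder reaction of a 2-pyrone with an alkene.

The pyrone is a six-membered ring of five carbons and one oxygen; the alkene is an open chain. The product `CO[C@H:4]1[C@@H:6]2C(=O)O[C@@H:1]([CH:3]=[CH:5]2)[C@H:9]1C` is a single bridged bicyclic lactone. Two bonds form: C6-C4 and C1-C9. No bond breaks. C3-C1, C6-C5 and C4-C9 each drop to a single bond, and C5-C3 rises to a double bond. In the product, C1 and C6 are the bridgeheads, linked by three bridges of two atoms each: C3 and C5, C9 and C4, and the ring oxygen and the carbonyl carbon.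

The energies are electronic, in the gas phase; a reaction energy is the difference between the separate, relaxed molecules of the two sides; the geometries come from B3LYP-D3(BJ)/def2-SVP and stay the same at both levels. At B3LYP-D3(BJ)/def2-SVP this step's reaction energy is -23.4 kcal/mol; at B3LYP-D3(BJ)/def2-TZVP it is -16.5 kcal/mol: a shift of +6.9 kcal/mol. Within the class, over 317 counted steps, the shift has a median of +7.0 kcal/mol, eight of ten from +6.2 kcal/mol to +8.4 kcal/mol; this step, one of those counted, lies inside that span. For a further step of this class, add 7.0 kcal/mol to the value at B3LYP-D3(BJ)/def2-SVP, and the result estimates that step's reaction energy at B3LYP-D3(BJ)/def2-TZVP; 1.4 kcal/mol is the margin, as far as that span reaches from the median; that margin is on the change of level alone. Worked on this step, -23.4 kcal/mol plus 7.0 kcal/mol makes -16.4 kcal/mol; the calculation at B3LYP-D3(BJ)/def2-TZVP has -16.5 kcal/mol, 0.1 kcal/mol away, inside the margin. With the geometries unchanged, a better level, ωB97M-V/def2-TZVP, gives this step a reaction energy of -28.4 kcal/mol.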